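What sits on and next to the reacting atoms can be read straight off the drawing: `COC(=O)[N-:6][N+:5](C)=[CH2:2].C/[CH:1]=[CH:7]/[N+](=O)[O-]>>COC(=O)[N:6]1[N:5](C)[CH2:2][C@@H:7]([N+](=O)[O-])[C@@H:1]1C`. The step drawn here, read from left to right, is a 1,3-dipolar cycloaddition of an azomethine imine to an alkene. In the dipole, `[CH2:2]=[N+:5](C)[N-:6]C(=O)OC`, C2 is a methylene end, bearing two hydrogens and joined by a double bond to N5. N5 carries a formal positive charge and a methyl group. Its neighbour N6 carries a formal negative charge and a methoxycarbonyl group. In the alkene, `C/[CH:1]=[CH:7]/[N+](=O)[O-]`, C7 bears the nitro group and one hydrogen, C1 bears a methyl group and one hydrogen, and the two groups are drawn trans across the C7-C1 double bond. The product is `COC(=O)[N:6]1[C@@H:1](C)[C@H:7]([N+](=O)[O-])[CH2:2][N:5]1C`. C2-C7 forms between the methylene carbon and the nitro-bearing carbon, and N6-C1 forms between the nitrogen with the methoxycarbonyl group and the methyl-bearing carbon. Nothing is cut outright: what is gone are the double bonds, as C2-N5 drops to a single bond and C7-C1 drops to a single bond. N5 and N6 are neutral in the product. Its ring has five members, two nitrogens side by side and three carbons. C7 and C1 are stereocentres there, each drawn with a defined configuration. Both levels are run on one set of geometries, from B3LYP-D3(BJ)/def2-SVP; a reaction energy is the difference between the separate, relaxed molecules of the two sides; all energies are electronic energies in the gas phase. This step's reaction energy reads -50.0 kcal/mol at B3LYP-D3(BJ)/def2-SVP and -40.7 kcal/mol at B3LYP-D3(BJ)/def2-TZVP, a shift of +9.3 kcal/mol. In this class, with 238 steps counted, the shift has a median of +8.8 kcal/mol, eight of ten from +8.0 kcal/mol to +10.1 kcal/mol; this step is among those counted and lies inside that span. On a further step of the class, add 8.8 kcal/mol to its reaction energy at B3LYP-D3(BJ)/def2-SVP to estimate the one at B3LYP-D3(BJ)/def2-TZVP, give or take 1.3 kcal/mol, as far as that span reaches from the median; what the margin covers is the shift's spread among the counted steps, not the error of either level. Applied to this step, the rule turns -50.0 kcal/mol into -41.2 kcal/mol (plus 8.8 kcal/mol); at B3LYP-D3(BJ)/def2-TZVP the calculation gives -40.7 kcal/mol, a gap of 0.5 kcal/mol, inside the margin. With the geometries unchanged, a better level, ωB97M-V/def2-TZVP, gives this step a reaction energy of -52.2 kcal/mol.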